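Which bonds change between which atoms in this step, and what barrier does it have? In the reaction as drawn, `FC(F)(F)[C:8]#[N+:9][O-:2].CN(c1ccccc1)[C:1]#[N:6]>>CN(c1ccccc1)[c:1]1[o:2][n:9][c:8](C(F)(F)F)[n:6]1`, a trifluoromethyl group sits on C8 of the nitrile oxide, and C8 is triply bonded to N9. N9 bears the formal positive charge and is singly bonded to O2, which bears the formal negative charge. The nitrile is a cyanamide: C1 is triply bonded to N6 and singly bonded to an amine nitrogen, and that nitrogen also bears a methyl group and a phenyl ring. N6 is the end of the chain and carries no substituent. The step drawn here, read from left to right, is a 1,3-dipolar cycloaddition of a nitrile oxide to a nitrile.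

The three atoms C8, N9 and O2 of the nitrile oxide add across the two atoms C1 and N6 of the nitrile. Two bonds form: C8-N6 joins the carbon of the nitrile oxide to the nitrogen of the nitrile, and O2-C1 joins the oxygen of the nitrile oxide to the carbon of the nitrile. No bond breaks as drawn. The triple bond C8-N9 drops to a double bond, and the triple bond N6-C1 drops to a double bond. N9-O2 is drawn as a single bond on both sides of the arrow. At the saddle point the reacting atoms form a ring of five atoms. The product is a neutral oxadiazole with a new five-membered ring of O2, N9, C8, N6 and C1; C8 now bears the trifluoromethyl group, C1 bears the amine nitrogen with its methyl and phenyl groups, and the formal charges on N9 and O2 are gone.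

Counted from the separated molecules: electronic energies, gas phase, geometries from B3LYP-D3(BJ)/def2-SVP throughout. -1.8 kcal/mol: by so much this step's barrier moves from M06-2X/def2-TZVP, 14.0 kcal/mol, to ωB97M-V/def2-TZVP, 12.2 kcal/mol. Among the 56 steps of its class computed alike the median move is -2.9 kcal/mol; between -3.3 kcal/mol and -2.1 kcal/mol lie eight of ten: this step lies over the upper end of that span. What to allow for on a next step of this class computed alike: 0.8 kcal/mol around the barrier at M06-2X/def2-TZVP with the class's median added, as in eight of ten or more of these steps. This step's own sum, 11.1 kcal/mol, misses its barrier at ωB97M-V/def2-TZVP by 1.1 kcal/mol: more than the allowance; with nothing added the two barriers lie 1.8 kcal/mol apart; this step is itself among the 56 steps counted.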